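In `Fc1ccc[n:2][c:3]1[N:7]=[N+:1]=[N-:8]>>Fc1ccc[n:2]2[n:8][n:1][n:7][c:3]12` one bond has to be made, N2-N8, and none has to be broken. N2 is the nitrogen of the six-membered ring, and N8 is the terminal nitrogen of the azide group. The azide group stands on C3, the ring carbon next to N2, and its three nitrogens run in a chain from C3: N7, then N1, then N8. Fluorine stands on the ring carbon on the other side of C3. Read as a sequence, N2, C3, N7, N1 and N8 are five atoms in a row, so a bond between the two ends closes a five-membered ring. The new ring holds four nitrogens and one carbon, and it shares N2 and C3 with the six-membered ring, which stays in the product. No atom enters or leaves: reactant and product are isomers, and the step is an intramolecular ring closure. In the drawing of the reactant, C3-N7 is a single bond, N1-N8 is a double bond, N1 bears a formal positive charge and N8 a formal negative charge. The product as drawn has no formal charges. N2 has two neighbours in the reactant and gains N8 as a third, while N8 goes from one neighbour to two. C3-N7 and N1-N8 both remain as connections and become bonds of the new ring. How high the barrier to this closure stands is the next question.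

No structure was relaxed in a solvent: each number there rests on single points at the gas-phase geometries and is set against the gas phase; energies are electronic, at B3LYP-D3(BJ)/def2-SVP, the barrier counted from the minimum at the reactant end of the path; 0.5 kcal/mol or less counts as about the same. One saddle point connects the open azide with the closed ring system. The calculation assigns this ring closure a barrier of 21.1 kcal/mol in the gas phase. The conductor-like model lowers the barrier by 1.6 kcal/mol in acetonitrile and lowers it by 0.8 kcal/mol in toluene. The carbon-fluorine bond stands unchanged in both drawn structures. SMD lowers the barrier by 2.5 kcal/mol in acetonitrile and lowers it by 1.4 kcal/mol in toluene. For acetonitrile SMD leaves the barrier 0.9 kcal/mol below the conductor-like model's, the larger of the two gaps between the models. The charges are IAO charges. The labelled atoms are the ring nitrogen N2, the ring carbon C3 and the azide nitrogens N7, N1 and N8, and the bonds that change at them are C3-N7, N1-N8 and the new bond N2-N8. Signs aside, the labelled atoms bear 0.37 e less charge at the transition state than at the reactant end of the path. Of every 100 steps computed alike whose labelled atoms bear over 0.10 e less charge, signs aside, at the transition state, acetonitrile in the conductor-like model lowers the barrier in 31, leaves it about the same in 36 and raises it in 33: this step is one of the 31 with the lower barrier; in SMD acetonitrile lowers this step's barrier.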